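I start from the ring of five atoms in which the bonds change, and I read it off the step as drawn: `CC(=O)/[CH:8]=[S+:5]/[O-:3].COC(=O)C[C:2]#[CH:1]>>COC(=O)C[C:2]1=[CH:1][O:3][S:5][C@@H:8]1C(C)=O`. C8, S5 and O3 come from the sulfine. C2 and C1 are the two carbons of the alkyne. C8 carries the acetyl group, and C2 carries the methylene with the ester group. C8-C2 forms. O3-C1 forms. C8-S5 drops to a single bond, and C1-C2 drops from a triple to a double bond. The new ring runs C2, C1, O3, S5, C8 and back to C2.

The step drawn here, read from left to right, is a 1,3-dipolar cycloaddition of a sulfine (a thiocarbonyl oxide) to an alkyne. This sulfine has two forms, and this step starts from the one with the larger group on carbon across from the oxygen; its barrier and reaction energy count from that form alone.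

How high is the barrier of this step? And which number do I call the barrier, once I have several for one saddle point? I fix the ground now: unless something else is named, barriers are counted from the separated molecules and given in electronic energy, in the gas phase, at ωB97M-V/def2-TZVP//B3LYP-D3(BJ)/def2-SVP. The calculation gives a barrier of 18.4 kcal/mol at ωB97M-V/def2-TZVP//B3LYP-D3(BJ)/def2-SVP in the gas phase, in electronic energy, above the separated molecules.

Now I walk through the kinds of energy. Zero-point energy comes next, and I write down a barrier of 19.8 kcal/mol at ωB97M-V/def2-TZVP//B3LYP-D3(BJ)/def2-SVP in the gas phase, in electronic energy with zero-point energy, above the separated molecules. Enthalpy is the next kind, and there I have a barrier of 19.1 kcal/mol at ωB97M-V/def2-TZVP//B3LYP-D3(BJ)/def2-SVP in the gas phase, in enthalpy, above the separated molecules. Free energy is the next stop, with a barrier of 33.7 kcal/mol at ωB97M-V/def2-TZVP//B3LYP-D3(BJ)/def2-SVP in the gas phase, in free energy (harmonic, 1 atm), above the separated molecules. Treating the low modes another way, I get a barrier of 34.1 kcal/mol at ωB97M-V/def2-TZVP//B3LYP-D3(BJ)/def2-SVP in the gas phase, in free energy (low modes after Grimme, 1 atm), above the separated molecules.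

The standard state is the reference concentration at which each dissolved species has its free energy quoted, a molarity in place of a gas pressure. I change to that state and note a barrier of 31.8 kcal/mol at ωB97M-V/def2-TZVP//B3LYP-D3(BJ)/def2-SVP in the gas phase, in free energy (harmonic, 1 M), above the separated molecules. With the other treatment of the low modes, I note a barrier of 32.2 kcal/mol at ωB97M-V/def2-TZVP//B3LYP-D3(BJ)/def2-SVP in the gas phase, in free energy (low modes after Grimme, 1 M), above the separated molecules.

Now I hold the structures still and change the level alone. One set of structures, the saddle point and the minima on both sides as optimised at B3LYP-D3(BJ)/def2-SVP, gives a barrier in electronic energy above the separated molecules in the gas phase of 6.8 kcal/mol at B3LYP-D3(BJ)/def2-SVP, 7.2 kcal/mol at B3LYP-D3(BJ)/6-31G(d), 15.3 kcal/mol at B3LYP-D3(BJ)/def2-TZVP, 21.4 kcal/mol at ωB97X-D/def2-TZVP and 18.4 kcal/mol at ωB97M-V/def2-TZVP. I take each change in turn, counted against the level of the geometry. In electronic energy in the gas phase, the change from B3LYP-D3(BJ)/def2-SVP to B3LYP-D3(BJ)/6-31G(d)//B3LYP-D3(BJ)/def2-SVP moves the barrier, counted from the separated molecules, by 0.4 kcal/mol: the two values count as about the same. Next, in electronic energy in the gas phase, the change from B3LYP-D3(BJ)/def2-SVP to B3LYP-D3(BJ)/def2-TZVP//B3LYP-D3(BJ)/def2-SVP raises the barrier, counted from the separated molecules, by 8.5 kcal/mol. Then, in electronic energy in the gas phase, the change from B3LYP-D3(BJ)/def2-SVP to ωB97X-D/def2-TZVP//B3LYP-D3(BJ)/def2-SVP raises the barrier, counted from the separated molecules, by 14.6 kcal/mol.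

That leaves where the step leads. The step has a reaction energy of -55.0 kcal/mol at B3LYP-D3(BJ)/def2-SVP in the gas phase, in electronic energy, between the minima at the two ends of the path. It also has a reaction energy of -46.2 kcal/mol at ωB97M-V/def2-TZVP//B3LYP-D3(BJ)/def2-SVP in the gas phase, in electronic energy, between the minima at the two ends of the path.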